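The forecaster had the drawing of the step, the bonds that change, the level and the medium, and it had no number from the calculation. That is where a chemist stands with a marker at the board. The step as drawn is `CCC[C:9]#[C:6][CH2:1][O:8][S:7]C(C)(C)C>>CCC[C:9](=[C:6]=[CH2:1])[S@:7](C(C)(C)C)=[O:8]`. As drawn, from left to right, this step is a [2,3]-sigmatropic rearrangement of a propargylic sulfenate to an allenyl sulfoxide.

I read the left side from the alkyne end. A propyl group sits on C9, and C9 is triple-bonded to C6. C6 carries the methylene carbon C1, and C1 is bonded to the oxygen O8. O8 is bonded to the sulfur S7, which carries a tert-butyl group. The chain therefore has the far alkyne carbon at one end and sulfur at the other.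

On the right side the propyl group still stands on C9, and C9 now carries the sulfur as well. C9, C6 and C1 make up an allene, with a double bond on each side of C6. S7 keeps its tert-butyl group and is double-bonded to O8. The two bonds at the heart of the step are easy to name: C9-S7 forms and C1-O8 breaks. The drawing shows further changes along the chain: C6-C1 rises to a double bond, O8-S7 rises to a double bond, and the triple bond C9-C6 is drawn as a double bond on the right. At the transition state the reacting atoms form a ring of five atoms: C9, C6, C1, O8 and S7.

From the structures alone, the forecaster reasoned about the driving force. It argued that trading a weak sulfur-oxygen single bond and a carbon-oxygen single bond for a strong sulfur-oxygen double bond and a carbon-sulfur bond would make the step strongly downhill. With that driving force the transition state should lie early. The forecaster expected it to look like the reactant in both the breaking and the forming bond. The forecaster judged that C1-O8 would be stretched only moderately at that point. The forecaster argued that a large, soft sulfur could begin to overlap with the alkyne carbon at considerable distance. C9-S7 should therefore still be long at the transition state. The forecaster concluded that the climb would be an easy one.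

Now to the calculation, beginning with the way the path runs. Along the path the bonds change in one stage. The bond that breaks begins with a C1-O8 distance of 1.43 Å at the reactant end of the path. Along the path it reaches a C1-O8 distance of 1.95 Å at the transition state. The forecast of 1.97 Å for C1-O8 was 0.02 Å too long, which counts as a hit. For the bond that forms, the optimised structure has a C9-S7 distance of 2.33 Å. The forecast of 2.50 Å for C9-S7 was 0.17 Å too long. The same bond ends with a C9-S7 distance of 1.85 Å at the product end of the path.

Distances are one way to judge a structure, and electron counts are another. The bond orders are of Wiberg's kind, in the IAO basis and the charges are IAO charges, at B3LYP-D3(BJ)/def2-SVP. The two main bonds stand as C9-S7 with a bond order of 0.39 at the transition state and C1-O8 with a bond order of 0.44. The bonds of the chain come in with C6-C1 with a bond order of 1.45, O8-S7 with a bond order of 1.14 and C9-C6 with a bond order of 2.29. Oxygen and sulfur open with O8 with a charge of -0.51 e at the reactant end of the path and S7 with a charge of 0.28 e. Then come O8 with a charge of -0.67 e at the transition state and S7 with a charge of 0.63 e.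

How far have the two main bonds come? C9-S7 stands at 48% of its change in bond order, and C1-O8 stands at 55% of its change in bond order. The two forming and breaking bonds have made 51% of their change in bond order on average, and the calculation adds a synchronicity of 0.93 at the transition state. As for the look of this structure, the blind forecast that the transition state would be early does not hold: the transition state is central.

That leaves the energies, which a chemist planning the reaction wants to see. Unless the sentence names something else, read every energy as free energy (low modes after Grimme, 1 M) at M06-2X/def2-TZVP on geometries from B3LYP-D3(BJ)/def2-SVP in the gas phase and every barrier as measured from the reactant at its lowest located minimum. Between the two ends of the step the calculation has a -1.4 kcal/mol reaction energy between the reactant and the product, each at its lowest located minimum, in free energy (low modes after Grimme, 1 M) at M06-2X/def2-TZVP//B3LYP-D3(BJ)/def2-SVP in the gas phase. At this level the step is less downhill than the forecaster expected.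

Next comes the question of the medium. Going from the gas phase to a conductor-like polarizable continuum model of acetonitrile at B3LYP-D3(BJ)/def2-SVP, in electronic energy, moves the barrier, counted from the reactant at its lowest located minimum, by 0.5 kcal/mol: the two values count as about the same. Going from the gas phase to a conductor-like polarizable continuum model of toluene at B3LYP-D3(BJ)/def2-SVP, in electronic energy, moves the barrier, counted from the reactant at its lowest located minimum, by 0.2 kcal/mol: the two values count as about the same.

Last comes the height of the climb itself, method by method. Level after level on the same structures (the saddle point and the minima on both sides, from B3LYP-D3(BJ)/def2-SVP), the barrier in free energy (low modes after Grimme, 1 M) above the reactant at its lowest located minimum in the gas phase reads 20.9 kcal/mol at B3LYP-D3(BJ)/def2-SVP, 18.6 kcal/mol at B3LYP-D3(BJ)/6-31G(d), 16.4 kcal/mol at PBE0-D3(BJ)/def2-TZVP, 21.7 kcal/mol at ωB97X-D/def2-TZVP and 24.5 kcal/mol at M06-2X/def2-TZVP. The blind forecast of 18.0 kcal/mol for the barrier in free energy (low modes after Grimme, 1 M) above the reactant at its lowest located minimum at M06-2X/def2-TZVP//B3LYP-D3(BJ)/def2-SVP in the gas phase was 6.5 kcal/mol too low.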